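The bonds to be made and broken in `CN(C)[C:8](=[CH2:1])[CH2:2][N+:7](C)(C)[O-:5]>>CN(C)[C:8]([CH2:1][O:5][N:7](C)C)=[CH2:2]` are C1-O5, which forms, and C2-N7, which breaks.

The step drawn here, read from left to right, is a [2,3]-Meisenheimer rearrangement of an allylic amine oxide.

The reactant is neutral overall and carries two formal charges: a positive one on N7 and a negative one on O5, and these two atoms are bonded to each other. N7 also bears two methyl groups and C2, a methylene carbon that links it by a single bond to C8. C8 carries a dimethylamino group and stands in a double bond to C1, a methylene end with only hydrogen on it beyond C8. The product has no formal charges. In it, O5 stands between C1 and N7, and N7 is a neutral nitrogen bonded to oxygen and to the carbons of its two methyl groups. C1 is now a methylene carbon bonded to oxygen and to C8, and C2 is the methylene end, bonded to nothing but hydrogen and C8. The double bond of the product lies on the other side of C8: C1-C8 drops to a single bond, and C8-C2 rises to a double bond.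

A reaction energy is the difference between the reactant and the product, each at its lowest located minimum; both levels are run on one set of geometries, from B3LYP-D3(BJ)/def2-SVP; the comparison is of electronic energies in the gas phase. The reaction energy of this step is -16.6 kcal/mol at B3LYP-D3(BJ)/def2-SVP, -14.1 kcal/mol at ωB97M-V/def2-TZVP: the reaction energy shifts by +2.5 kcal/mol. Within the class, over 91 counted steps, the same change of level shifts the reaction energy by +3.3 kcal/mol in the median, by +1.3 kcal/mol to +4.1 kcal/mol in eight of ten; this step is among those counted and lies inside that span. For a further step in this class, add 3.3 kcal/mol to the value at B3LYP-D3(BJ)/def2-SVP, and the result estimates that step's reaction energy at ωB97M-V/def2-TZVP, with a margin of 2.0 kcal/mol, as far as that span reaches from the median; it is the shift's spread that the margin measures: how near either level comes to the true value is another matter; the margin, 2.0 kcal/mol, is more than half of the median's 3.3 kcal/mol: the rule tells which way the reaction energy shifts rather than by how much. This step by the rule: -16.6 kcal/mol plus 3.3 kcal/mol comes to -13.3 kcal/mol, where ωB97M-V/def2-TZVP gives -14.1 kcal/mol; the difference, 0.8 kcal/mol, is inside the margin; taken over unchanged, the value at B3LYP-D3(BJ)/def2-SVP would lie 2.5 kcal/mol from the one at ωB97M-V/def2-TZVP.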